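`[Pd:4]([C@@H:5](C(OC)=O)[CH2:6]c1cccc(c1CN(Cc1nnc(s1)-c1ccco1)C)F)(<-[P:3](c1ccccc1)(C)C)[Cl:1]`

First come the groups next to the metal: Pd4 carries C5, which bears a methyl ester, and C5 is bonded to C6, which bears H6 and an aryl ring carrying fluorine and a tertiary amine arm. The step is drawn here: `[Pd:4]([C@@H:5](C(OC)=O)[CH2:6]c1cccc(c1CN(Cc1nnc(s1)-c1ccco1)C)F)(<-[P:3](c1ccccc1)(C)C)[Cl:1]>>[PdH:4]<-1([Cl:1])(<-[P:3](C)(C)c2ccccc2)<-[CH:6](c2c(CN(C)Cc3nnc(s3)-c3ccco3)c(F)ccc2)=[CH:5]1C(=O)OC`.

The step is the loss of a beta hydrogen from a palladium alkyl to the metal. At the start Pd4 holds dimethylphenylphosphine and chloride. Behind both energies and geometries stands a neural network potential, OrbMol v2. As drawn, Pd4-H6 forms, and C6-H6 breaks; C6 joins Pd4 as part of the bound alkene. The drawing omits it, but at the start H6 and C6 are already held by Pd4, an agostic contact. At the start C5 stands across Pd4 from P3, at the end the former H6 from Cl1; rearranged forms were left out. The bound alkene ends with its two groups on opposite sides of the double bond.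

A forecaster, given the structures, the kind of step and a remark on the starting form and no number, judged that the start was already an agostic square-plane needing little reorganisation, with no ligand to lose and no rotation to make, and that H6 had only to slide from C6 onto the metal. It reasoned that a pair of strong donors set opposite each other, C5 and P3, kept the metal electron-hungry (a mistake, as strong donors make a metal more electron-rich), that chloride opposite the agostic site welcomed a hydride there, and that the aryl group on C6 helped by conjugating with the emerging double bond, as far as its ortho substituent allowed. Against this it weighed the ester on C5, which made the metal-carbon bond enolate-like and strong, and an electron-poor olefin product that was a mediocre donor to a neutral metal, only partly rescued by back-donation. The fluorine and the remote amine-heterocycle arm it took for spectators. It therefore settled on a small barrier and a product slightly uphill, a hydride olefin complex with a real metal-hydrogen bond. The saddle it pictured as late, with Pd4-H6 almost finished and C6-H6 well stretched.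

The forecast stood on reasons alone, and the calculation now puts figures beside each of them. OrbMol v2 approximates ωB97M-V/def2-TZVPD, and a small network trained at this level on similar steps corrected the electronic energies. The electronic energies contain no zero-point energy, and a hydrogen moves in this step. Gas-phase electronic energy is meant, counted from the first minimum. The step costs a climb of 2.1 kcal/mol to the saddle point. A single initial conformer underlies the barrier. For the barrier the forecast stood at 6.0 kcal/mol, 3.9 kcal/mol too high. The step ends 1.3 kcal/mol below its start. On the end minus the start the forecaster gave 3.0 kcal/mol, which is 4.3 kcal/mol too high. In one direction, forward or back, the barrier lies near the method's error.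

The distances then follow the hydrogen across. C6-H6 goes from 1.23 Å in the first minimum to 1.67 Å at the saddle. For C6-H6 at the saddle the forecast stood at 1.47 Å, 0.20 Å too short. At the saddle point Pd4-H6 is 1.56 Å, in the second minimum 1.54 Å. The forecast of 1.60 Å for Pd4-H6 in the transition structure turned out 0.04 Å too long.

The carbon framework turns from alkyl to alkene along this path. In the first minimum Pd4-C6 is 2.28 Å, at the transition state 2.25 Å. Pd4-C5 runs from 2.04 Å in the first minimum to 2.14 Å in the transition structure and to 2.28 Å in the second minimum. C5-C6 runs from 1.48 Å in the first minimum to 1.41 Å in the transition structure and to 1.36 Å in the second minimum.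

The ligands on the metal answer in turn. In the first minimum Pd4-P3 is 2.34 Å, at the transition state 2.29 Å, in the second minimum 2.24 Å. Pd4-Cl1 is 2.31 Å in the first minimum, 2.36 Å at the saddle point and 2.41 Å in the second minimum. The angle P3-Pd4-H6 passes from 89° at the saddle point to 78° in the second minimum.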